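`COC(=O)[C@@H]1[C@@H](C(C)=O)[C@H:1]2[N:7]=[N:3][C@:2]1(C)[N:6]=[N:8]2>>COC(=O)[C@@H]1[C@@H](C(C)=O)[CH:1]=[N:7][N:3]=[C:2]1C.[N:8]#[N:6]`

`CC[C@@H]1[C@@H](C(=O)OC)[C@:2]2(C)[N:3]=[N:7][C@H:1]1[N:8]=[N:6]2>>CC[C@@H]1[C@@H](C(=O)OC)[C:2](C)=[N:3][N:7]=[CH:1]1.[N:8]#[N:6]`

The pair shown is made of two reactions of a single class: each time, from left to right as drawn, a retro-Diels-Alder loss of dinitrogen from the bridged adduct of an azine and an alkene or allene.

The two structures differ at one spot: where the acetyl member carries an acetyl group, the ethyl member carries an ethyl group. Each left-hand side is one caged molecule with two bridgehead carbons, C1 with its hydrogen and C2 with its methyl group. Three bridges link them. Two are nitrogen pairs, each drawn with a double bond: N7-N3 and N6-N8, with N7 and N8 on C1, and N3 and N6 on C2. The third bridge is a pair of carbons. Each right-hand side holds two molecules. One is dinitrogen. The other is a single ring of six atoms, four carbons and two nitrogens. In both members, C2-N6 breaks and N8-C1 breaks. That leaves N6 and N8 bonded to each other alone, and N6-N8 rises to a triple bond. In the ring, C2-N3 rises to a double bond, C1-N7 rises to a double bond and N7-N3 drops to a single bond. The changed group stands on no atom whose bonds change. On the left-hand side it sits next to one, on the bridge carbon bonded to C1. On the right-hand side it sits on that same carbon, now a ring carbon next to C1, the carbon end of the new C1-N7 double bond.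

A reaction energy is, for both members, the difference between the separate, relaxed molecules of the two sides, left-hand side subtracted from right-hand side; reaction energies are ranked with their signs, the more negative being the lower, and not ranked at 1.0 kcal/mol or less apart; the four numbers rest on the structures optimised at B3LYP-D3(BJ)/def2-SVP, on which the harmonic frequencies are computed at the same level; the level B3LYP-D3(BJ)/def2-SVP and the gas phase are common to the four reaction energies; free energy is meant at 298.15 K, with each molecule as an ideal gas at 1 atm; both reactions split one molecule into two; the entropy gained with the new free motion enters only the free energy, with a minus sign.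

In electronic energy, -34.6 kcal/mol is computed as the reaction energy of the acetyl member, -32.2 kcal/mol as that of the ethyl member; the two differ by 2.4 kcal/mol, with the acetyl member the lower.

The reaction energies in free energy are -50.0 kcal/mol (the acetyl member) and -47.6 kcal/mol (the ethyl member), so that the acetyl member lies 2.4 kcal/mol lower.

The difference, the ethyl member's reaction energy less the acetyl member's, is itself a reaction energy: that of a formal exchange, the ethyl member's reaction run forwards and the acetyl member's run backwards.

On going from electronic energy to free energy the reaction energy of the acetyl member shifts by -15.4 kcal/mol, the one of the ethyl member by -15.4 kcal/mol; the difference is +2.4 kcal/mol both times: unchanged to the tenth.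

For 416 counted pairs from 385 reactions of the class, this change of the kind of energy shifts a reaction energy by 15.3 kcal/mol and the difference within a pair by 0.2 kcal/mol, median sizes; in eight pairs out of ten the difference changes by at most 0.4 kcal/mol; a lower member is named in electronic energy in 191 pairs; in free energy that member stays lower in 174, gives way in none, and the call is too close in 17; the pairs counted for the class include this pair.

If a pair is a new one of this class, estimate the difference in free energy by the one in electronic energy; eight times out of ten the two lie within 0.4 kcal/mol; in 174 of the 191 ranked pairs the lower member stays the same; for a single reaction energy the median shift is 15.3 kcal/mol: at least twice a difference's 0.2 kcal/mol; agreement between the two settings is counted; the accuracy of the harmonic treatment is a separate matter.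

In this pair the difference is the same to the tenth at both settings, within the rule's 0.4 kcal/mol; in electronic energy as in free energy, the lower reaction energy belongs to the acetyl member.

How often such an estimate holds was counted on some computed cases of the class; for further cases it may hold less often.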